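`C[C:4](C)=[C:6]=O.C[C:7]#[C:3]Br>>C[C:4]1(C)[C:6](=O)[C:3](Br)=[C:7]1C`

`C[C:4](C)=[C:6]=O.C[C:7]#[C:3]c1ccco1>>C[C:4]1(C)[C:6](=O)[C:3](c2ccco2)=[C:7]1C`

The two reactions shown share their class: either one, taken from left to right as drawn, is a [2+2] cycloaddition of a ketene with an alkyne to a cyclobutenone.

In both reactions the left-hand side holds the same ketene, with C4 bearing two methyl groups and joined by a double bond to C6, which carries the oxygen, and an alkyne whose triple bond joins C3 to C7, with a methyl group on C7. The right-hand side of each is a single molecule, a cyclobutenone whose four-membered ring runs C4, C6, C3, C7. Two bonds form in the bromo member and the 2-furyl member alike: C4-C7 and C6-C3. The C4-C6 double bond drops to a single bond, and C3-C7, triple on the left-hand side, is a double bond on the right-hand side; no connection between labelled atoms is gone. C6 is now a ring carbonyl carbon, and C4 a ring carbon with four single bonds. The one group that is changed is the substituent on C3: a bromine atom in the bromo member, a furan ring attached through its carbon next to the ring oxygen in the 2-furyl member. On each side that group stands directly on C3, an atom whose bonds change: on the left-hand side on the alkyne carbon, on the right-hand side on the ring carbon between C6 and C7.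

Right-hand side less left-hand side, taken between the separate, relaxed molecules of the two sides: that is either member's reaction energy; the same structures, those optimised in the gas phase, are used in both media; what is compared throughout is the electronic reaction energy at B3LYP-D3(BJ)/def2-SVP; lower means further towards the negative; at 1.0 kcal/mol or less apart, two reaction energies are too close to call. The reaction energies in the gas phase are -53.6 kcal/mol (the bromo member) and -49.5 kcal/mol (the 2-furyl member); the two differ by 4.1 kcal/mol, with the bromo member the lower. In a conductor-like polarizable continuum model of toluene, -54.2 kcal/mol is computed as the reaction energy of the bromo member, -49.2 kcal/mol as that of the 2-furyl member; the two differ by 5.0 kcal/mol, with the bromo member the lower. The difference, the 2-furyl member's reaction energy less the bromo member's, is itself a reaction energy: that of a formal exchange, the 2-furyl member's reaction run forwards and the bromo member's run backwards. Between the gas phase and the conductor-like model of toluene the shifts in reaction energy are -0.6 kcal/mol for the bromo member, +0.3 kcal/mol for the 2-furyl member: the difference goes from +4.1 kcal/mol to +5.0 kcal/mol, a change of 0.9 kcal/mol. For 63 pairs from 55 reactions of the class, the median sizes are 0.5 kcal/mol for the shift of a reaction energy and 0.3 kcal/mol for the change of a difference; in eight pairs out of ten the change stays at 0.9 kcal/mol or less; of 57 pairs with a lower member in the gas phase, that member is still the lower in the conductor-like model of toluene in 54, the other one in none, and the call is too close in 3; this pair is part of that count. Given a further pair from this class, take the difference as it stands in the gas phase and use that value in the conductor-like model of toluene: eight pairs out of ten stay within 0.9 kcal/mol; in 54 of the 57 ranked pairs the lower member stays the same; one reaction energy alone shifts by 0.5 kcal/mol in the median, more than the 0.3 kcal/mol of a difference but short of double; what is measured is the change of medium, not the error of the continuum model. For this pair the rule is off by 0.9 kcal/mol, a miss within the 0.9 kcal/mol that covers eight pairs in ten; and the bromo member keeps the lower reaction energy from the gas phase to the conductor-like model of toluene.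

How often such an estimate holds was counted on some computed cases of the class; for further cases it may hold less often.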